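`C[Se@:3](=[O:2])[C:4](C)(CCC(F)(F)F)[CH3:5]`

As drawn, Se3 carries a methyl group, the oxygen O2 and the carbon C4. C4 has no hydrogen of its own: it holds a methyl group, the methyl carbon C5 and a chain of two methylene groups that ends in a trifluoromethyl group. The reaction as drawn is `C[Se@:3](=[O:2])[C:4](C)(CCC(F)(F)F)[CH3:5]>>C[Se:3][OH:2].C[C:4](CCC(F)(F)F)=[CH2:5]`.

The step drawn here, read from left to right, is a selenoxide syn elimination.

Reading the drawing, H5 leaves C5 for O2: the H5-O2 bond forms, the H5-C5 bond breaks and the C4-Se3 bond breaks. C5-C4 rises to a double bond, and Se3-O2 drops to a single bond.

The forecaster reasoned that the fully substituted C4 would leave the C4-Se3 bond weak. It expected a barrier a little under that of a secondary case. It reasoned that the step would trade that weak bond and the selenium-oxygen bond for a carbon-carbon pi bond and an oxygen-hydrogen bond, a mistaken tally, since the selenium-oxygen bond survives as a single bond while the H5-C5 bond breaks. It expected a small release of energy from that trade.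

From here on, unless something else is named, barriers are counted from the reactant at its lowest located minimum and given in electronic energy, in the gas phase, at ωB97M-V/def2-TZVP//B3LYP-D3(BJ)/def2-SVP. For the climb itself, the calculation gives a barrier that comes to 25.7 kcal/mol in electronic energy above the reactant at its lowest located minimum at ωB97M-V/def2-TZVP//B3LYP-D3(BJ)/def2-SVP in the gas phase. The blind forecast of 19.0 kcal/mol for the barrier in electronic energy above the reactant at its lowest located minimum at ωB97M-V/def2-TZVP//B3LYP-D3(BJ)/def2-SVP in the gas phase turned out 6.7 kcal/mol too low.

Anyone planning around this step will meet the same saddle point quoted in several ways, so it pays to go through them one at a time. Next comes a barrier that comes to 22.3 kcal/mol in electronic energy with zero-point energy above the reactant at its lowest located minimum at ωB97M-V/def2-TZVP//B3LYP-D3(BJ)/def2-SVP in the gas phase. For enthalpy, the figure is a barrier that comes to 22.2 kcal/mol in enthalpy above the reactant at its lowest located minimum at ωB97M-V/def2-TZVP//B3LYP-D3(BJ)/def2-SVP in the gas phase. In free energy, the calculation arrives at a barrier that comes to 21.6 kcal/mol in free energy (harmonic, 1 atm) above the reactant at its lowest located minimum at ωB97M-V/def2-TZVP//B3LYP-D3(BJ)/def2-SVP in the gas phase. Going from electronic energy to free energy (harmonic, 1 atm) at B3LYP-D3(BJ)/def2-SVP in the gas phase lowers the barrier, counted from the reactant at its lowest located minimum, by 4.1 kcal/mol.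

The treatment of low modes after Grimme places each vibration's entropy between that of a harmonic oscillator and that of a free rotor, closer to the rotor the softer the vibration, while zero-point energy and enthalpy stay harmonic. That treatment yields a barrier that comes to 22.1 kcal/mol in free energy (low modes after Grimme, 1 atm) above the reactant at its lowest located minimum at ωB97M-V/def2-TZVP//B3LYP-D3(BJ)/def2-SVP in the gas phase. For the other standard state, the harmonic route gives a barrier that comes to 21.6 kcal/mol in free energy (harmonic, 1 M) above the reactant at its lowest located minimum at ωB97M-V/def2-TZVP//B3LYP-D3(BJ)/def2-SVP in the gas phase and the Grimme route gives a barrier that comes to 22.1 kcal/mol in free energy (low modes after Grimme, 1 M) above the reactant at its lowest located minimum at ωB97M-V/def2-TZVP//B3LYP-D3(BJ)/def2-SVP in the gas phase.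

Where does the count start? The minimum at the reactant end of the path is a starting point of its own, and counted from it the step shows a barrier that comes to 25.4 kcal/mol in electronic energy above the minimum at the reactant end of the path at ωB97M-V/def2-TZVP//B3LYP-D3(BJ)/def2-SVP in the gas phase.

What remains is where the step leads. The path has a -6.9 kcal/mol reaction energy in electronic energy between the minima at the two ends of the path at B3LYP-D3(BJ)/def2-SVP in the gas phase. Its ends also show a -4.6 kcal/mol reaction energy in electronic energy between the minima at the two ends of the path at ωB97M-V/def2-TZVP//B3LYP-D3(BJ)/def2-SVP in the gas phase. The step has a 2.3 kcal/mol reaction energy in electronic energy between the separate, relaxed molecules of the two sides at ωB97M-V/def2-TZVP//B3LYP-D3(BJ)/def2-SVP in the gas phase. On the energy of the whole step, the blind forecast of -6.0 kcal/mol for the reaction energy in electronic energy between the separate, relaxed molecules of the two sides at ωB97M-V/def2-TZVP//B3LYP-D3(BJ)/def2-SVP in the gas phase turned out 8.3 kcal/mol too low.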